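The labelled drawing `[H]/[N:1]=[C:6](\[NH:4]C)[CH:8](N)[C:9]#N>>N[CH:8]=[C:6]=[NH:1].C[NH:4][C:9]#N` puts an imine nitrogen, N1, and a methylamino nitrogen, N4, on C6, and an amino group, one hydrogen and the cyano carbon C9 on the neighbouring C8. A carbon-nitrogen bond forms, a carbon-carbon bond breaks, a carbon-nitrogen bond breaks and a carbon-carbon single bond becomes a double bond: this step and the other members of its class, steps that start from one molecule, taken from two public data sets and computed anew, share this pattern of bonds. In the steps of one class the same bonds change and the same ones share an atom; the members have at most 10 non-hydrogen atoms.

The starting molecule is an amidine with C6 as its central carbon: N1 is double-bonded to C6 and bears one hydrogen, and N4 is single-bonded to C6 and bears one hydrogen and the methyl group. In this step the N4-C6 bond breaks and the C8-C9 bond breaks. The N4-C9 bond forms, and this puts the cyano group on the methylamino nitrogen. C6 and C8 have each lost a substituent, and the C8-C6 bond rises to a double bond. At the saddle point N4, C6, C8 and C9 form a four-membered ring, and N1 lies outside it. One molecule gives two. The first product is `[NH:1]=[C:6]=[CH:8]N`, a ketenimine: C6 now bears C8 and N1 alone, with a double bond to each, and C8 bears the amino group, its hydrogen and the new double bond. The second product is `C[NH:4][C:9]#N`, methylcyanamide, in which N4 bears the cyano carbon C9 in place of C6.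

B3LYP-D3(BJ)/def2-SVP for energies, geometries and harmonic frequencies alike, an ideal gas at 298.15 K and 1 atm; in this class one molecule passes through the saddle point, and barriers count from the minimum at the reactant end of the path. To reach a free energy of activation the electronic barrier is corrected for zero-point energy, for thermal enthalpy and, through minus the temperature times its change, for entropy. In electronic energy the barrier is 86.7 kcal/mol, in free energy 85.8 kcal/mol: this step's correction comes to -0.9 kcal/mol. 387 steps counted for the class: a median correction of -1.9 kcal/mol, four in five between -3.4 kcal/mol and -0.8 kcal/mol; this step's correction lies inside that range. The rule to carry over: electronic barrier less 1.9 kcal/mol gives the barrier in free energy, within 1.5 kcal/mol for at least four in five counted steps. Checked on this step itself: 84.8 kcal/mol from the rule, 85.8 kcal/mol from the calculation, a distance of 1.0 kcal/mol, inside the margin.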